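Let us put the step on the board: `Br[C:3]([CH:2]=[CH2:8])=[CH2:6].COC(C[CH:5]=[O:7])OC>>COC(C[C@H:5]1[CH2:8][CH:2]=[C:3](Br)[CH2:6][O:7]1)OC`. Two bonds have to be made, C8-C5 and C6-O7, and neither molecule loses an atom. C5-O7 drops to a single bond. C8-C2 drops to a single bond, C3-C6 drops to a single bond, and C2-C3 rises to a double bond. As drawn, from left to right, this step is a hetero-Diels-Alder reaction of a diene with a heterodienophile. The product carries a six-membered ring, running O7, C5, C8, C2, C3, C6, with the bromine still on C3 and the two methoxy groups still on their carbon in the side chain.

We optimise the saddle point and the minima on both sides at B3LYP-D3(BJ)/def2-SVP in the gas phase. At that saddle point the reacting atoms form a ring of six atoms, and the arrangement is exo. Two questions go on the board now. How high is this saddle point, and how far does the number differ when we keep these structures and change the level?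

Energies are given in electronic energy at B3LYP-D3(BJ)/def2-SVP in the gas phase and a barrier is counted from the separated molecules, unless something else is named. For the saddle point, the calculation gives a barrier of 22.9 kcal/mol above the separated molecules, in electronic energy at B3LYP-D3(BJ)/def2-SVP in the gas phase. Across the whole step we have a reaction energy of -29.4 kcal/mol between the separate, relaxed molecules of the two sides, in electronic energy at B3LYP-D3(BJ)/def2-SVP in the gas phase.

Now we leave the structures alone and take single points on them, one level after another. We start with the level that carries no dispersion term in its name. Here the saddle point stands at a barrier of 30.0 kcal/mol above the separated molecules, in electronic energy at B3LYP/def2-SVP//B3LYP-D3(BJ)/def2-SVP in the gas phase. The two sides of the step are separated by a reaction energy of -23.4 kcal/mol between the separate, relaxed molecules of the two sides, in electronic energy at B3LYP/def2-SVP//B3LYP-D3(BJ)/def2-SVP in the gas phase. In electronic energy in the gas phase, the change from B3LYP-D3(BJ)/def2-SVP to B3LYP/def2-SVP//B3LYP-D3(BJ)/def2-SVP raises the barrier, counted from the separated molecules, by 7.1 kcal/mol.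

Our next single point uses another functional name on the board, with the same basis set written beside it. The saddle point now comes out at a barrier of 21.2 kcal/mol above the separated molecules, in electronic energy at PBE0-D3(BJ)/def2-SVP//B3LYP-D3(BJ)/def2-SVP in the gas phase. For the step as a whole we write down a reaction energy of -38.0 kcal/mol between the separate, relaxed molecules of the two sides, in electronic energy at PBE0-D3(BJ)/def2-SVP//B3LYP-D3(BJ)/def2-SVP in the gas phase. In electronic energy in the gas phase, the change from B3LYP-D3(BJ)/def2-SVP to PBE0-D3(BJ)/def2-SVP//B3LYP-D3(BJ)/def2-SVP lowers the barrier, counted from the separated molecules, by 1.7 kcal/mol.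

One name remains on our list. What does it give for these same structures? The saddle point lies at a barrier of 26.3 kcal/mol above the separated molecules, in electronic energy at ωB97X-D/def2-SVP//B3LYP-D3(BJ)/def2-SVP in the gas phase. The step as a whole carries a reaction energy of -35.2 kcal/mol between the separate, relaxed molecules of the two sides, in electronic energy at ωB97X-D/def2-SVP//B3LYP-D3(BJ)/def2-SVP in the gas phase. In electronic energy in the gas phase, the change from B3LYP-D3(BJ)/def2-SVP to ωB97X-D/def2-SVP//B3LYP-D3(BJ)/def2-SVP raises the barrier, counted from the separated molecules, by 3.4 kcal/mol.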